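Which bonds change, and between which atoms, when the ring on the left of this step comes apart into the two molecules on the right?

In `C[C@@H:5]1[CH:8]=[C:2](Oc2ccccc2)[CH2:7][S:1]1(=O)=O>>C/[CH:5]=[CH:8]/[C:2](Oc1ccccc1)=[CH2:7].O=[S:1]=O`, C5 bears a methyl group and one hydrogen and is a stereocentre, S1 bears two oxo oxygens, C2 bears a phenoxy group, C8 lies between C5 and C2 and bears one hydrogen, and C7 is a methylene carbon between C2 and S1. As drawn, from left to right, this step is a cheletropic loss of sulfur dioxide from a 3-sulfolene to a diene.

The reactant `C[C@@H:5]1[CH:8]=[C:2](Oc2ccccc2)[CH2:7][S:1]1(=O)=O` is a five-membered ring of one sulfur atom and four carbon atoms, with one carbon-carbon double bond in the ring. The right side holds two separate molecules. One is sulfur dioxide, `O=[S:1]=O`, made up of S1 and its two oxygens and bonded to no carbon. The other is the diene `[CH2:7]=[C:2](/[CH:8]=[CH:5]/C)Oc1ccccc1`, an open chain in which C5, C8, C2 and C7 run in that order. C2, with its phenoxy group, is an inner carbon of this chain, and C7 is its methylene end.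

Both carbon-sulfur bonds of the ring are gone on the product side: C5-S1 breaks and C7-S1 breaks. C5-C8 rises to a double bond, C2-C7 rises to a double bond, and C8-C2 drops to a single bond. No bond forms between atoms that were apart in the ring. C5 is a stereocentre on the left and a doubly bonded carbon on the right, where the double bond to C8 is drawn trans, with the methyl group opposite C2.

The geometries come from B3LYP-D3(BJ)/def2-SVP and stay the same at both levels; by reaction energy is meant the difference between the separate, relaxed molecules of the two sides; the energies are electronic, in the gas phase. This step's reaction energy reads 7.7 kcal/mol at B3LYP-D3(BJ)/def2-SVP and 15.6 kcal/mol at ωB97M-V/def2-TZVP; that is a shift of +7.9 kcal/mol. For this class (493 counted steps), the same change of level shifts the reaction energy by +8.8 kcal/mol in the median, by +7.6 kcal/mol to +10.1 kcal/mol in eight of ten; among those counted, this step lies inside that span. On a further step of the class, the class's rule gives its reaction energy at ωB97M-V/def2-TZVP as the one at B3LYP-D3(BJ)/def2-SVP plus 8.8 kcal/mol, usually to within 1.3 kcal/mol, that span's farthest reach from its median; it is the shift's spread that the margin measures: how near either level comes to the true value is another matter. Applied to this step, the rule turns 7.7 kcal/mol into 16.5 kcal/mol (plus 8.8 kcal/mol), against 15.6 kcal/mol at ωB97M-V/def2-TZVP, 0.9 kcal/mol away, inside the margin.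

How often such an estimate holds was counted on some computed cases of the class; for further cases it may hold less often.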